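`CO[c:8]1[cH:1][cH:9]o[cH:3]1.Fc1c(F)c(F)c(C[CH:7]=[O:5])c(F)c1F`

Let us start at the board with what is drawn. One molecule is a five-membered ring holding one oxygen, with a methoxy group on C8. C3 and C9 flank the ring oxygen, and C3 is the neighbour of C8. The other molecule has an aldehyde, C7 double-bonded to O5, and a methylene on C7 links it to a pentafluorophenyl ring.

We write the step out in full: `CO[c:8]1[cH:1][cH:9]o[cH:3]1.Fc1c(F)c(F)c(C[CH:7]=[O:5])c(F)c1F>>CO[C:8]1=[CH:1][C@@H:9]2O[C@H:3]1[O:5][C@H:7]2Cc1c(F)c(F)c(F)c(F)c1F`.

As drawn, from left to right, this step is a hetero-Diels-Alder reaction of a diene with a heterodienophile.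

Two bonds form, C9-C7 and C3-O5. C7-O5 drops to a single bond, C9-C1 and C8-C3 drop to single bonds, and C1-C8 rises to a double bond.

The forecaster reasoned that an aldehyde would be a poor partner for an intact furan ring because the ring would have to surrender its stabilization at the transition state. The forecaster thought that pairing C3 with O5 would be the weaker polarity match and that charge transfer would help only slightly. The forecaster reasoned that the new bonds would outweigh the lost pi bonds and the lost ring stabilization, and that the step should end mildly downhill.

We need one convention now: what follows is electronic energy at ωB97M-V/def2-TZVP on geometries from B3LYP-D3(BJ)/def2-SVP in the gas phase, with each barrier counted from the separated molecules, wherever nothing else is named. The climb in the calculation is a barrier that comes to 22.7 kcal/mol above the separated molecules, in electronic energy at ωB97M-V/def2-TZVP//B3LYP-D3(BJ)/def2-SVP in the gas phase.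

The blind forecast of 28.0 kcal/mol for the barrier in electronic energy above the separated molecules at ωB97M-V/def2-TZVP//B3LYP-D3(BJ)/def2-SVP in the gas phase was 5.3 kcal/mol too high.

Now we walk through the kinds of energy. Next along the line stands a barrier that comes to 24.6 kcal/mol above the separated molecules, in electronic energy with zero-point energy at ωB97M-V/def2-TZVP//B3LYP-D3(BJ)/def2-SVP in the gas phase. The enthalpy of activation is the difference in enthalpy between the saddle point and its starting molecules, which adds zero-point and thermal vibrational energy and a pressure-volume term to the electronic energy. For enthalpy we have a barrier that comes to 23.8 kcal/mol above the separated molecules, in enthalpy at ωB97M-V/def2-TZVP//B3LYP-D3(BJ)/def2-SVP in the gas phase. The treatment of low modes gives a barrier that comes to 39.6 kcal/mol above the separated molecules, in free energy (low modes after Grimme, 1 atm) at ωB97M-V/def2-TZVP//B3LYP-D3(BJ)/def2-SVP in the gas phase. Changing the standard state gives a barrier that comes to 37.7 kcal/mol above the separated molecules, in free energy (low modes after Grimme, 1 M) at ωB97M-V/def2-TZVP//B3LYP-D3(BJ)/def2-SVP in the gas phase.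

Now the level of theory. One set of structures, the saddle point and the minima on both sides as optimised at B3LYP-D3(BJ)/def2-SVP, gives a barrier in electronic energy above the separated molecules in the gas phase of 19.9 kcal/mol at B3LYP-D3(BJ)/def2-SVP, 26.8 kcal/mol at B3LYP/6-31G(d), 20.0 kcal/mol at PBE0-D3(BJ)/def2-TZVP, 25.8 kcal/mol at ωB97X-D/def2-TZVP and 22.7 kcal/mol at ωB97M-V/def2-TZVP.

Last come two continuum solvents. The barrier, counted from the separated molecules, moves by 0.7 kcal/mol on the way from the gas phase into the SMD (solvation model based on density) continuum model of acetonitrile, at B3LYP-D3(BJ)/def2-SVP, in electronic energy: the two values count as about the same. The barrier, counted from the separated molecules, moves by 0.5 kcal/mol on the way from the gas phase into the SMD (solvation model based on density) continuum model of toluene, at B3LYP-D3(BJ)/def2-SVP, in electronic energy: the two values count as about the same.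

Where does the step lead? It carries a reaction energy of -5.8 kcal/mol between the separate, relaxed molecules of the two sides, in electronic energy at ωB97M-V/def2-TZVP//B3LYP-D3(BJ)/def2-SVP in the gas phase.

The blind forecast of -9.0 kcal/mol for the reaction energy in electronic energy between the separate, relaxed molecules of the two sides at ωB97M-V/def2-TZVP//B3LYP-D3(BJ)/def2-SVP in the gas phase was 3.2 kcal/mol too low.

The step also has a reaction energy of 3.5 kcal/mol between the minima at the two ends of the path, in electronic energy at ωB97M-V/def2-TZVP//B3LYP-D3(BJ)/def2-SVP in the gas phase.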